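Reading `N#CCS(=O)(=O)[N:9]=[S@:4](c1ccccc1)[CH2:3][CH3:6]>>[CH2:6]=[CH2:3].N#CCS(=O)(=O)[NH:9][S:4]c1ccccc1` from left to right, one bond has to be made, H6-N9, and two have to be broken, H6-C6 and C3-S4. As drawn, from left to right, this step is a syn elimination of a sulfilimine over five centres, the nitrogen taking the beta hydrogen, giving an alkene and a sulfenamide. In the reactant, S4 carries the phenyl ring, the ethyl group and N9, while N9 also carries the sulfonyl group with its cyanomethyl chain. C3 is the methylene carbon of the ethyl group, bound to S4, and C6 is its methyl carbon, which holds H6. On the right, C6-C3 rises to a double bond in the alkene. The sulfur-nitrogen bond is drawn double on the left and single on the right. The phenyl ring stays on S4 and the sulfonyl group stays on N9, and the sulfenamide keeps both of them.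

One saddle point joins these two ends. How high is it? Does its height remain one number when the kind of energy, the level or the medium is changed? On which side of zero does the reaction energy fall?

A convention comes with any answer: unless something else is named, an energy here is an electronic energy at ωB97M-V/def2-TZVP on geometries from B3LYP-D3(BJ)/def2-SVP in the gas phase and a barrier is counted from the reactant at its lowest located minimum. On that footing, the calculation places the saddle point at a 35.2 kcal/mol barrier above the reactant at its lowest located minimum, in electronic energy at ωB97M-V/def2-TZVP//B3LYP-D3(BJ)/def2-SVP in the gas phase.

The bare electronic energy is the start of a ladder of kinds of energy. Zero-point energy is the vibrational energy that a structure retains even in its lowest vibrational state. Adding this term gives a 31.6 kcal/mol barrier above the reactant at its lowest located minimum, in electronic energy with zero-point energy at ωB97M-V/def2-TZVP//B3LYP-D3(BJ)/def2-SVP in the gas phase. The next rung is a 31.4 kcal/mol barrier above the reactant at its lowest located minimum, in enthalpy at ωB97M-V/def2-TZVP//B3LYP-D3(BJ)/def2-SVP in the gas phase. Free energy comes after it, as a 31.9 kcal/mol barrier above the reactant at its lowest located minimum, in free energy (harmonic, 1 atm) at ωB97M-V/def2-TZVP//B3LYP-D3(BJ)/def2-SVP in the gas phase. With the low modes treated separately and the standard state changed, the step has a 31.8 kcal/mol barrier above the reactant at its lowest located minimum, in free energy (low modes after Grimme, 1 M) at ωB97M-V/def2-TZVP//B3LYP-D3(BJ)/def2-SVP in the gas phase.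

The structures can also stay fixed while the method changes: level after level on the same structures (the saddle point and the minima on both sides, from B3LYP-D3(BJ)/def2-SVP), the barrier in electronic energy above the reactant at its lowest located minimum in the gas phase reads 23.8 kcal/mol at B3LYP-D3(BJ)/def2-SVP, 26.5 kcal/mol at PBE0-D3(BJ)/def2-SVP, 31.5 kcal/mol at PBE0-D3(BJ)/def2-TZVP, 29.3 kcal/mol at ωB97X-D/def2-SVP and 35.2 kcal/mol at ωB97M-V/def2-TZVP. With the triple-zeta basis, in electronic energy in the gas phase, the change from B3LYP-D3(BJ)/def2-SVP to PBE0-D3(BJ)/def2-TZVP//B3LYP-D3(BJ)/def2-SVP raises the barrier, counted from the reactant at its lowest located minimum, by 7.7 kcal/mol.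

A surrounding continuum is the last variation. For the polar solvent, at B3LYP-D3(BJ)/def2-SVP, in electronic energy, the SMD (solvation model based on density) continuum model of acetonitrile in place of the gas phase raises the barrier, counted from the reactant at its lowest located minimum, by 1.7 kcal/mol. The second solvent comes next: at B3LYP-D3(BJ)/def2-SVP, in electronic energy, the SMD (solvation model based on density) continuum model of toluene in place of the gas phase moves the barrier, counted from the reactant at its lowest located minimum, by 0.9 kcal/mol: the two values count as about the same.

The path ends at the alkene and the sulfenamide. The step has a reaction energy of -3.3 kcal/mol between the minima at the two ends of the path, in electronic energy at B3LYP-D3(BJ)/def2-SVP in the gas phase. It also has a reaction energy of 4.3 kcal/mol between the minima at the two ends of the path, in electronic energy at ωB97M-V/def2-TZVP//B3LYP-D3(BJ)/def2-SVP in the gas phase.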